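Notes to self on this pair. As drawn, the methyl member is `C[CH:2]=[CH2:10].N#Cc1cccc([C:5](=[O:1])[O:3][OH:7])c1>>C[C@H:2]1[CH2:10][O:7]1.N#Cc1cccc([C:5]([OH:1])=[O:3])c1`, and the hydrogen member swaps the alkene for `[CH2:10]=[CH2:2]`. The peroxy acid `N#Cc1cccc([C:5](=[O:1])[O:3][OH:7])c1` is common to both, with its cyano group on the aryl ring. The group that varies sits directly on C2, an alkene carbon that gains a bond to O7. C10, the other alkene carbon, carries two hydrogens in both members. From the drawings, C10-O7 and C2-O7 form, O7-O3 and O7-H7 break, and H7-O1 forms. C10-C2 drops to a single bond. On the acid side, C5-O1 drops to a single bond and O3-C5 gains double-bond character.

The forecaster reasoned that the alkene would attack O7 as the nucleophile. It reasoned that a methyl group on C2 would be a donor, and it expected propene to be a better nucleophile than ethylene. The forecaster expected positive character on the alkene carbons, and it expected the methyl group to stabilise that character at C2. The forecaster expected part of that gain to be offset. The forecaster expected the methyl member to have the lower barrier, and it guessed a size for the gap.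

For the energies, here the level is ωB97M-V/def2-TZVP//B3LYP-D3(BJ)/def2-SVP in the gas phase, energies are told in electronic energy and a barrier is measured from the separated molecules, save where something else is named. Concerning the direction of the effect, the blind forecast that the methyl member would have the lower barrier holds: the barrier in electronic energy above the separated molecules at ωB97M-V/def2-TZVP//B3LYP-D3(BJ)/def2-SVP in the gas phase for the hydrogen member, 23.4 kcal/mol, is higher than that for the methyl member, 20.9 kcal/mol. The blind forecast of 2.0 kcal/mol for the gap by which the methyl member would lie below the other, both barriers taken in electronic energy above the separated molecules at ωB97M-V/def2-TZVP//B3LYP-D3(BJ)/def2-SVP in the gas phase, came out 0.5 kcal/mol too small, which counts as a hit. In the calculation, the barrier in electronic energy above the separated molecules at ωB97M-V/def2-TZVP//B3LYP-D3(BJ)/def2-SVP in the gas phase of the methyl member lies 2.5 kcal/mol below that of the hydrogen member.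

Now the transition states. For what comes next, the bond orders are of Wiberg's kind, in the IAO basis and the charges are IAO charges, at B3LYP-D3(BJ)/def2-SVP. The methyl group stands on C2. The bond to ask about is C2-O7. C2-O7 at the transition state of the methyl member, 2.11 Å, is longer than that bond at the transition state of the hydrogen member, 2.07 Å. Then C10-O7, at the carbon that stays unsubstituted. The optimised structures have C10-O7 measuring 2.08 Å at the transition state of the methyl member and C10-O7 measuring 2.05 Å at the transition state of the hydrogen member. How evenly do the two new ring bonds grow? C10-O7 and C2-O7 are about equally far along at the transition state of the methyl member, and C10-O7 and C2-O7 are about equally far along at the transition state of the hydrogen member.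

Around the peroxide and the moving hydrogen, the two members are about the same in the H7-O1 distance, the O7-H7 distance, the O7-O3 distance, the charge on O7, the charge on H7, the charge on O3 and the charge on O1, all at the transition state. C2-O7 is further along than H7-O1 at the transition state of the methyl member, and at the transition state of the methyl member, O7-H7 is less advanced than O7-O3. At the transition state of the hydrogen member, C2-O7 is further along than H7-O1, and at the transition state of the hydrogen member, O7-O3 is further along than O7-H7. Where on the path do these saddle points sit? The transition state is early in both members.

Now the charges on the alkene carbons. The charge on C2 at the transition state of the methyl member, -0.01 e, is more positive than that at the transition state of the hydrogen member, -0.18 e, and the charge on C10 at the transition state of the hydrogen member, -0.17 e, is more positive than that at the transition state of the methyl member, -0.20 e.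

For the whole step, the reaction energy in electronic energy between the separate, relaxed molecules of the two sides at ωB97M-V/def2-TZVP//B3LYP-D3(BJ)/def2-SVP in the gas phase for the methyl member, -51.4 kcal/mol, is lower than that for the hydrogen member, -49.4 kcal/mol.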